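How much of the one new bond in this step exists at the moment the molecule crosses its transition state?

Let us put the step on the board: `COC[C:3]#[N+:2][N-:4]/[C:7](C)=[N:1]/C1CC1>>COC[c:3]1[n:2][n:4][c:7](C)[n:1]1C1CC1`.

The step drawn here, read from left to right, is a ring closure of an N-imidoyl nitrile imine to a 4H-1,2,4-triazole.

We read along the chain on the left. C3 carries the methoxymethyl group and is triple-bonded to N2. N2 is joined to N4, and N4 is joined to C7. C7 carries a methyl group and a double bond to N1, and N1 carries the cyclopropyl group. So C3 and N1 are the two ends of this chain, and the drawn product holds a five-membered ring. C3-N1 is the one bond that forms, and no bond breaks. The rest is reorganisation within the chain: C7-N1 drops to a single bond and N4-C7 rises to a double bond. C3-N2, a triple bond on the left, drops to a double bond in the ring on the right.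

That leaves us with several open questions. How far apart are C3 and N1 at the saddle point? How far has each bond of the chain moved by then? Does either end of the chain change its charge on the way up? How high is the climb, and where does the step end?

We need one convention for these questions: by bond order is meant the Wiberg bond order in the IAO basis, by charge the IAO charge, at B3LYP-D3(BJ)/def2-SVP.

Now to the saddle point itself. The optimised structure has a C3-N1 distance of 2.52 Å at the transition state, and the path runs on to a C3-N1 distance of 1.38 Å at the product end of the path. To our opening question, the answer is this: C3-N1 has made 9% of its change in bond order at the transition state. In the bonding of the chain we find C3-N1 with a bond order of 0.16, with C3-N2 with a bond order of 2.17 and C7-N1 with a bond order of 1.74. Along the chain we also find N4-C7 with a bond order of 1.09. The transition state is early.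

What about the two atoms that meet? The reactant holds C3 with a charge of -0.01 e at the reactant end of the path and N1 with a charge of -0.34 e. Moving along the path, we meet C3 with a charge of 0.04 e at the transition state and N1 with a charge of -0.32 e.

Now for the height of the climb. The level is ωB97M-V/def2-TZVP//B3LYP-D3(BJ)/def2-SVP in the gas phase, the energies are given in electronic energy and a barrier is counted from the minimum at the reactant end of the path, unless something else is named. The calculation gives a barrier of 3.4 kcal/mol above the minimum at the reactant end of the path, in electronic energy at ωB97M-V/def2-TZVP//B3LYP-D3(BJ)/def2-SVP in the gas phase.

Does a surrounding medium move the barrier? The barrier, counted from the reactant at its lowest located minimum, moves by 0.5 kcal/mol on the way from the gas phase into the SMD (solvation model based on density) continuum model of acetonitrile, at B3LYP-D3(BJ)/def2-SVP, in electronic energy: the two values count as about the same.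

And where does the step end? The path closes with a -62.0 kcal/mol reaction energy between the minima at the two ends of the path, in electronic energy at ωB97M-V/def2-TZVP//B3LYP-D3(BJ)/def2-SVP in the gas phase.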